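Student: When someone quotes "the barrier" for butadiene adding to cyclopropanecarbaldehyde, which number is meant?

Tutor: Look at the structures before any number. The diene `[CH2:2]=[CH:7][CH:8]=[CH2:9]` bears only hydrogens on its four carbons, with C2 and C9 as its methylene ends. In the aldehyde `[O:5]=[CH:3]C1CC1` the carbonyl carbon C3 bears a cyclopropyl ring and a hydrogen, and O5 is its oxygen. C2-C3 forms and C9-O5 forms, and this closes the ring of `C1=CC[C@@H](C2CC2)OC1`. The reacting atoms form a ring of six atoms at the transition state, and the path is the endo one.

The forecaster reasoned that a plain aldehyde should be a poor partner for a plain diene. It reasoned that the cyclopropyl group would neither speed the step nor get in its way. The forecaster thought that the diene would have to pay for reaching a reactive shape. For the reaction energy, the forecaster argued that two new sigma bonds should outweigh two pi bonds, but that giving up the strong carbonyl pi bond would hold the release back.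

A convention comes before the energies: unless something else is named, an energy here is an electronic energy at ωB97M-V/def2-TZVP on geometries from B3LYP-D3(BJ)/def2-SVP in the gas phase, and a barrier is counted from the separated molecules. For this saddle point the calculation finds a barrier of 29.0 kcal/mol in electronic energy above the separated molecules at ωB97M-V/def2-TZVP//B3LYP-D3(BJ)/def2-SVP in the gas phase. On that height, the blind forecast of 27.0 kcal/mol for the barrier in electronic energy above the separated molecules at ωB97M-V/def2-TZVP//B3LYP-D3(BJ)/def2-SVP in the gas phase was 2.0 kcal/mol too low, which counts as a hit. Across the whole step there is a reaction energy in electronic energy between the separate, relaxed molecules of the two sides at ωB97M-V/def2-TZVP//B3LYP-D3(BJ)/def2-SVP in the gas phase that comes to -24.1 kcal/mol. The blind forecast of -20.0 kcal/mol for the reaction energy in electronic energy between the separate, relaxed molecules of the two sides at ωB97M-V/def2-TZVP//B3LYP-D3(BJ)/def2-SVP in the gas phase was 4.1 kcal/mol too high.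

Now we go through the kinds of energy in turn. With the vibrations at rest included, going from electronic energy to electronic energy with zero-point energy at B3LYP-D3(BJ)/def2-SVP in the gas phase raises the barrier, counted from the separated molecules, by 2.0 kcal/mol. The enthalpy of activation is the difference in heat content between the transition state and the starting point, thermal energy included. For that kind, going from electronic energy to enthalpy at B3LYP-D3(BJ)/def2-SVP in the gas phase moves the barrier, counted from the separated molecules, by 0.9 kcal/mol, which counts as about the same. The free energy comes next: going from electronic energy to free energy (harmonic, 1 atm) at B3LYP-D3(BJ)/def2-SVP in the gas phase raises the barrier, counted from the separated molecules, by 14.6 kcal/mol. With the low modes treated differently and the other standard state, the same saddle point has a barrier of 42.1 kcal/mol in free energy (low modes after Grimme, 1 M) above the separated molecules at ωB97M-V/def2-TZVP//B3LYP-D3(BJ)/def2-SVP in the gas phase.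

What remains is the starting point of the count. The two partners can form a complex, and from there the climb is a barrier of 29.8 kcal/mol in electronic energy above the complex of the two partners at ωB97M-V/def2-TZVP//B3LYP-D3(BJ)/def2-SVP in the gas phase.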